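The groups at the reacting atoms can be read straight from the drawing of the step: `[H]/N=[CH:7]\[O:3]C.C[CH2:8]C>>[H]/N=[CH:7]\[CH:8](C)C.C[OH:3]`. The class of this step gathers steps that start from two molecules, drawn from a public data set and recomputed alike, in each of which, as here, a carbon-carbon bond forms, a hydrogen-oxygen bond forms, a carbon-hydrogen bond breaks and a carbon-oxygen bond breaks. Of a structure only the changing bonds, and which of them have an atom in common, decide on membership; 10 non-hydrogen atoms is the largest member's size. One molecule is an imine whose carbon, C7, carries one hydrogen, a double bond to a nitrogen bearing its own hydrogen, and the oxygen O3 of a methoxy group. The other molecule is propane, and its reacting atom C8 is the central carbon, which carries two methyl groups, H8 and one further hydrogen. The labels mark four changes between these two molecules. C8-H8 breaks, taking H8 away from the central carbon of propane. C7-O3 breaks, detaching the methoxy oxygen from the imine carbon. C8-C7 forms, joining the two carbons, and H8-O3 forms, placing on the oxygen the hydrogen that came from propane. At the saddle point the reacting atoms C7, O3, H8 and C8 form a ring of four atoms. In the products C7 bears an isopropyl group, attached through C8, where the methoxy group stood, and O3 bears the former H8 in methanol. On geometries from B3LYP-D3(BJ)/def2-SVP throughout: electronic energies in the gas phase, with barriers from the separated molecules. This step's barrier is 87.6 kcal/mol at B3LYP/def2-SVP and 81.7 kcal/mol at B3LYP-D3(BJ)/def2-SVP: it moves by -5.9 kcal/mol. Eight of ten of the 72 steps of its class computed alike show a move between -7.0 kcal/mol and -4.1 kcal/mol, with a median of -5.5 kcal/mol: this step lies inside that span. What carries over to a next step computed alike is the barrier at B3LYP/def2-SVP plus the class's median, with an allowance of 1.5 kcal/mol, as an estimate of the barrier at B3LYP-D3(BJ)/def2-SVP: in the class itself that held for eight of ten or more of the steps. With nothing added this step's barrier at B3LYP/def2-SVP lies 5.9 kcal/mol from the one at B3LYP-D3(BJ)/def2-SVP; the class's median brings it to 82.1 kcal/mol, which is 0.4 kcal/mol off: within the allowance. This step belongs to the 72 steps counted.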